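Note to self: start with the groups on the reacting atoms, read straight off the drawing: `C1CC12[CH:6]=[CH:8][CH:9]=[CH:1]2.c1ccc([CH:3]=[S:2])cc1>>c1ccc([C@H:3]2[C@H:6]3C4(CC4)[C@H:1]([CH:9]=[CH:8]3)[S:2]2)cc1`. As drawn, from left to right, this step is a hetero-Diels-Alder reaction of a diene with a thiocarbonyl compound.

The thiocarbonyl compound is thiobenzaldehyde: C3 carries a phenyl ring and one hydrogen and is double-bonded to S2, and S2 has no other neighbour. The diene is a five-membered carbon ring with its double bonds at C6-C8 and C9-C1. The diene ends, C6 and C1, each carry one hydrogen, and both are bonded to the same saturated ring carbon. That carbon is also a member of a cyclopropane, which makes it a spiro carbon, directly next to both diene ends.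

The product is a single bicyclic molecule holding the atoms of both reactants. Two bonds form, C6-C3 and C1-S2. No pair of atoms bonded on the left is unbonded on the right. C3-S2 drops to a single bond. C6-C8 drops to a single bond, and so does C9-C1, while C8-C9 rises to a double bond. The new six-membered ring runs C1, S2, C3, C6, C8, C9, and the spiro carbon spans C1 and C6 as a one-atom bridge that carries the cyclopropane. S2 is now a ring sulfur between two carbons, C3 and C1. C3 bears the phenyl ring and its hydrogen on this ring, and C1, C3 and C6 are drawn as stereocentres.

Each reaction energy is taken between the separate, relaxed molecules of the two sides; the geometries come from B3LYP-D3(BJ)/def2-SVP and stay the same at both levels; the energies are electronic, in the gas phase. This step's reaction energy reads -9.5 kcal/mol at B3LYP/def2-SVP and -21.1 kcal/mol at B3LYP-D3(BJ)/def2-SVP: the reaction energy shifts by -11.6 kcal/mol. Among the 160 steps counted for this class, the same change of level shifts the reaction energy by -11.5 kcal/mol in the median, by -14.2 kcal/mol to -7.9 kcal/mol in eight of ten; this step, one of those counted, lies inside that span. Given a further step of the class, the reaction energy at B3LYP-D3(BJ)/def2-SVP is estimated as the one at B3LYP/def2-SVP less 11.5 kcal/mol, with a margin of 3.6 kcal/mol, as far as that span reaches from the median; what the margin covers is the shift's spread among the counted steps, not the error of either level. On this step: -9.5 kcal/mol less 11.5 kcal/mol gives -21.0 kcal/mol, where B3LYP-D3(BJ)/def2-SVP gives -21.1 kcal/mol, a gap of 0.1 kcal/mol, inside the margin; without the median shift the two values lie 11.6 kcal/mol apart.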